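`Fc1cc(F)cc([C@:3]23O[C@H:9]([CH:4]=[CH:7]2)[C:5](C(F)(F)F)=[C:2]3C(F)(F)F)c1`

How much does the group on C3 matter when C3 itself is an atom that loses a bond?

I start with the 3,5-difluorophenyl member: `Fc1cc(F)cc([C@:3]23O[C@H:9]([CH:4]=[CH:7]2)[C:5](C(F)(F)F)=[C:2]3C(F)(F)F)c1>>Fc1cc(F)cc(-[c:3]2o[cH:9][c:5](C(F)(F)F)[c:2]2C(F)(F)F)c1.[CH:7]#[CH:4]`. The difluoromethyl member carries that group on C3 in place of the ring: `FC(F)[C@@:3]12O[C@@H:9]([CH:4]=[CH:7]1)[C:5](C(F)(F)F)=[C:2]2C(F)(F)F>>FC(F)[c:3]1o[cH:9][c:5](C(F)(F)F)[c:2]1C(F)(F)F.[CH:7]#[CH:4]`. I read the change off the labels. Two bonds break: C3-C7 and C9-C4. C4 and C7 leave as one small molecule. The oxygen stays in a five-membered ring with C3, C2, C5 and C9. Everything else is shared by the pair: the trifluoromethyl groups on C2 and C5, the oxygen bridge between C3 and C9, the link between C4 and C7. The varied group sits directly on a reacting atom. C9, across the oxygen, carries a hydrogen in both members.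

That leaves me with four questions. How high is each barrier? How far has each breaking bond come? What charge sits on C3? Where does the step end?

Barrier comes before anything else. Barriers are counted from the reactant at its lowest located minimum; unless something else is named they are given in electronic energy, in the gas phase, at ωB97M-V/def2-TZVP//B3LYP-D3(BJ)/def2-SVP. In the calculation, going from the difluoromethyl member to the 3,5-difluorophenyl member lowers the barrier in electronic energy above the reactant at its lowest located minimum at ωB97M-V/def2-TZVP//B3LYP-D3(BJ)/def2-SVP in the gas phase by 2.2 kcal/mol, from 42.2 kcal/mol to 40.0 kcal/mol.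

Now I look inside the transition states. Bond orders are Wiberg bond orders in the IAO basis and charges are IAO charges, at B3LYP-D3(BJ)/def2-SVP. The group stands on C3. The bond to ask about now is C3-C7, and then C9-C4. How do these two compare in the difluoromethyl member? C9-C4 and C3-C7 are about equally far along at the transition state of the difluoromethyl member. And where does the saddle point stand on the path? The transition state is central in both members.

Next I compare the rest of the reacting atoms and the evenness of the bond changes. The two members are about the same in the mean share of their change in bond order that the two breaking bonds have made, the charge on C9, the charge on C4, the charge on C7 and the synchronicity, all at the transition state. That settles those, and I move on to C3, the atom that bears the group. In the optimised structures, the charge on C3 at the transition state of the difluoromethyl member, 0.17 e, is more negative than that at the transition state of the 3,5-difluorophenyl member, 0.20 e.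

Now the far end of the step, with both products free of each other. For this end, the calculation has it that the reaction energy in electronic energy between the separate, relaxed molecules of the two sides at ωB97M-V/def2-TZVP//B3LYP-D3(BJ)/def2-SVP in the gas phase for the difluoromethyl member, 18.9 kcal/mol, is higher than that for the 3,5-difluorophenyl member, 15.1 kcal/mol.

I have one more pair of barriers to set beside the first. As computed here, the barrier in electronic energy above the reactant at its lowest located minimum at B3LYP-D3(BJ)/def2-SVP in the gas phase for the 3,5-difluorophenyl member, 34.2 kcal/mol, is lower than that for the difluoromethyl member, 37.0 kcal/mol.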